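Bromo member: `C[C:3]1=[C:7](Br)[C@H:9]2CC[C@@H:1]1[C:8]2=[O:4]>>C[C:3]1=[CH:1]CC[CH:9]=[C:7]1Br.[C-:8]#[O+:4]`. 3-fluorophenyl member: `C[C:3]1=[C:7](c2cccc(F)c2)[C@@H:9]2CC[C@H:1]1[C:8]2=[O:4]>>C[C:3]1=[CH:1]CC[CH:9]=[C:7]1c1cccc(F)c1.[C-:8]#[O+:4]`. The pair shown is made of two reactions of a single class: from left to right as drawn, a cheletropic loss of carbon monoxide from a cyclic ketone to a diene each time.

One thing separates the two drawings: the group on C7, a bromine atom in the bromo member and a 3-fluorophenyl ring in the 3-fluorophenyl member. Left-hand side, each member: one bicyclic ketone. C8 is the carbonyl carbon, double-bonded to O4, and it forms a one-atom bridge between the ring carbons C9 and C1. C3 carries a methyl group and is double-bonded to C7, and two methylene carbons make a second link between C9 and C1. Right-hand side, each member: two molecules, a six-membered ring diene and carbon monoxide, which holds C8 and O4. The changes are identical in both members. C9-C8 and C1-C8 break. C9-C7 rises to a double bond, C3-C1 rises to a double bond, and C7-C3 drops to a single bond. C8-O4 is drawn double on the left and triple on the right. Note for later: the changed group stands on C7 on both sides of each reaction, directly on an atom whose bonds change, and C7 is next to C9, one of the two carbons that lose their bond to C8.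

Gas phase and electronic energy are common to the four reaction energies; the same structures, those optimised at B3LYP-D3(BJ)/def2-SVP, are used at both levels; reaction energies are ranked with their signs, the more negative being the lower, and not ranked at 1.0 kcal/mol or less apart; either member's reaction energy is a difference between the separate, relaxed molecules of the two sides: right-hand side less left-hand side. At B3LYP-D3(BJ)/def2-SVP the reaction energy of the bromo member is 12.5 kcal/mol and that of the 3-fluorophenyl member 14.1 kcal/mol: a difference of 1.6 kcal/mol, and the bromo member lies lower. The bromo member has a reaction energy of 6.6 kcal/mol at B3LYP-D3(BJ)/def2-TZVP, the 3-fluorophenyl member one of 8.1 kcal/mol: a difference of 1.5 kcal/mol, and the bromo member lies lower. Run the 3-fluorophenyl member's reaction forwards and the bromo member's backwards, on paper: the energy of that exchange is the 3-fluorophenyl member's reaction energy less the bromo member's. The shifts from B3LYP-D3(BJ)/def2-SVP to B3LYP-D3(BJ)/def2-TZVP are -5.9 kcal/mol (the bromo member) and -6.0 kcal/mol (the 3-fluorophenyl member); the difference was +1.6 kcal/mol and becomes +1.5 kcal/mol: a change of 0.1 kcal/mol. For 320 pairs from 264 reactions of the class, a reaction energy shifts by 6.2 kcal/mol in the median, a difference by 0.3 kcal/mol (sizes only); eight in ten differences change by 0.7 kcal/mol at most; ranking is possible at B3LYP-D3(BJ)/def2-SVP for 192 pairs: at B3LYP-D3(BJ)/def2-TZVP the ranking comes out the same in 162, opposite in 1, too close to call in 29; this pair was itself counted. If a further pair from the class is to be judged, the difference at B3LYP-D3(BJ)/def2-SVP serves as the estimate at B3LYP-D3(BJ)/def2-TZVP, to within 0.7 kcal/mol eight times out of ten; in 162 of the 192 ranked pairs the lower member stays the same; one reaction energy alone shifts by 6.2 kcal/mol in the median, at least double the 0.3 kcal/mol of a difference; whether either level is right in itself, these counts do not say. This pair's own difference changes by 0.1 kcal/mol between the two settings, within the rule's 0.7 kcal/mol; at B3LYP-D3(BJ)/def2-SVP as at B3LYP-D3(BJ)/def2-TZVP, the lower reaction energy belongs to the bromo member.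

How often such an estimate holds was counted on some computed cases of the class; for further cases it may hold less often.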